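Which bonds change in `CC(=O)N[CH2:5][CH2:9][Se@@:4](C)=[O:7]>>CC(=O)N[CH:5]=[CH2:9].C[Se:4][OH:7]`, what barrier does this step have in two kinds of calculation, and what does that say for a next step of its class?

One bond has to be made, H5-O7, and two have to be broken, H5-C5 and C9-Se4, while C5-C9 rises to a double bond and Se4-O7 drops to a single bond. As drawn, from left to right, this step is a selenoxide syn elimination.

The reactant `CC(=O)N[CH2:5][CH2:9][Se@@:4](C)=[O:7]` is a single open chain with no ring in it. Read from left to right, it begins with an acetyl group on an amide nitrogen. That nitrogen carries one hydrogen and is joined to C5. C5 is a methylene carbon, H5 is one of its two hydrogens, and it is joined to C9, another methylene carbon. C9 is joined to Se4. Se4 bears a methyl group and O7, with a double bond drawn between Se4 and O7, and it is drawn as a stereocentre. No atom carries a formal charge on either side of the reaction. The carbonyl group and the bonds of the amide nitrogen stand outside the list of changing bonds.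

One molecule gives two. In `[CH2:9]=[CH:5]NC(C)=O` the new double bond joins C5 and C9: C5 bears the amide nitrogen and one hydrogen, and C9 is a methylene end. In `C[Se:4][OH:7]` Se4 bears only its methyl group and O7, and O7 now bears the former H5 as a hydroxyl group.

The geometries come from B3LYP-D3(BJ)/def2-SVP; the barriers, electronic energies in the gas phase, count from the reactant at its lowest located minimum. Between M06-2X/def2-TZVP and ωB97M-V/def2-TZVP this step's barrier moves by +0.6 kcal/mol: from 29.4 kcal/mol to 30.0 kcal/mol. The class's own record, 62 steps computed alike: a median move of +0.8 kcal/mol, eight of ten from +0.4 kcal/mol to +1.1 kcal/mol: this step lies inside that span. For a next step of this class computed alike: add the class's median to the barrier at M06-2X/def2-TZVP and allow for 0.4 kcal/mol: in eight of ten or more of these steps the sum lay that near the barrier at ωB97M-V/def2-TZVP. For this step the sum is 30.2 kcal/mol and the barrier at ωB97M-V/def2-TZVP 30.0 kcal/mol: 0.2 kcal/mol apart, within the allowance; with nothing added the two barriers lie 0.6 kcal/mol apart; this step is itself among the 62 steps counted.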